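How high is the barrier for this cobalt hydride to pass its hydrogen to the alkene? Let us start from the drawing: `[CoH:3]<-1(<-[C-:6]#[O+])(<-[C-]#[O+])(<-[P:5](C)(c2ccccc2)C)<-[CH:2](Cn2ncc3c(CC)ncn3c2=S)=[CH2:1]1>>[Co:3](<-[P:5](c1ccccc1)(C)C)([CH2:1][CH2:2]Cn1ncc2n(c1=S)cnc2CC)(<-[C-]#[O+])<-[C-:6]#[O+]`. The ligands of Co3 at the start include dimethylphenylphosphine and two carbon monoxide ligands, and the same metal carries H3 and the alkene, held side-on through C1 and C2. We keep the labels on the board: C1 and C2 are the alkene carbons, H3 is the hydride, P5 is the phosphine phosphorus and C6 is a carbonyl carbon. C2 also carries a methylene that leads to a fused heterocycle with a thione and an ethyl group. The drawing shows an insertion of an alkene into a cobalt-hydrogen bond that gives the linear alkyl. C2-H3 forms while Co3-H3 and Co3-C2 turn into an agostic contact. At the end H3 and C2 are held by Co3 in an agostic contact, which the drawing leaves out. A neural network potential named OrbMol v2 yielded the energies and coordinates; OrbMol v2 aims to copy ωB97M-V/def2-TZVPD, and a small network trained at this level on similar steps corrected both geometries and energies. All three points were calculated as singlets.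

The forecaster had the structures, the type of step, the method and a remark on the start, but no number. The forecaster reasoned that the alkene had to turn before H3 could reach C2, and it judged that this turning weakened back-donation from the metal and added its cost to the barrier. It judged that the donating phosphine enriched the hydride and helped the migration, yet also held the alkene tighter, and it expected these effects to roughly cancel. It reasoned that the carbonyls kept the metal electron-poor enough to accept the developing alkyl. It expected the heterocyclic substituent to cause no serious strain when the hydrogen arrived on C2, and it noted that the neutral complex had no charge to drive the step. It concluded that hydrogen moved easily on such a metal and expected a low barrier. It pictured the saddle point as a ring-like arrangement resembling the agostic alkyl, with H3 still held by the metal and still well short of C2.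

Now we put the calculation beside that story. Gas-phase electronic energy is meant, counted from the starting minimum. We find a saddle point 7.8 kcal/mol above the start, and that answers our opening question. The barrier rests on a single initial conformer. The guess of 11.0 kcal/mol for the barrier proved 3.2 kcal/mol too high. The end minus the start comes to -0.9 kcal/mol, and the two count as level.

Let us follow the moving hydrogen along the board. At the saddle point C2-H3 is 1.62 Å, at the end 1.21 Å, and for C2-H3 at the transition state the guess was 1.72 Å, 0.10 Å too long. Next we check how the metal holds it. At the saddle point Co3-H3 comes to 1.49 Å; it is 1.46 Å at the start and 1.67 Å at the end, and the guess for Co3-H3 at the transition state, 1.53 Å, proved 0.04 Å too long. Then we look at the carbon that receives it. At the saddle point Co3-C2 reads 2.09 Å; it is 2.08 Å at the start and 2.16 Å at the end. At the transition state Co3-C1 is 2.05 Å, at the end 1.96 Å, and C2-C1 goes from 1.39 Å through 1.41 Å in the transition state to 1.48 Å. Turning to the other ligands, we note that Co3-P5 goes from 2.24 Å at the start to 2.18 Å at the transition state and to 2.12 Å at the end, and at the start Co3-C6 is 1.77 Å, at the saddle point 1.80 Å, at the end 1.81 Å. At the start the alkene lies across the line from Co3 to H3, and at the transition state it is still partly turned. At the start P5 stands opposite H3 on Co3, and at the end it still stands opposite H3. Zero-point energy is left out of the electronic energies, while a hydrogen moves in this step. Forms with the ligands rearranged were not computed, and no other reactive group of the molecule was examined. The calculation did not choose which carbon ends on cobalt; the drawing set it.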